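Start with the groups on and next to the reacting atoms in `C[Si](C)(C)[C@:11]12[CH:2]=[CH:10][C@H:3]([O:6][C:5]1=O)[C:4](C(F)F)=[CH:7]2>>C[Si](C)(C)[c:11]1[cH:2][cH:10][cH:3][c:4](C(F)F)[cH:7]1.O=[C:5]=[O:6]`: C11 carries a trimethylsilyl group, C3 carries one hydrogen, and C4, the neighbour of C3, carries a difluoromethyl group. As drawn, from left to right, this step is a retro-Diels-Alder loss of carbon dioxide from the bicyclic adduct of a 2-pyrone and an alkyne. What do you find when you trace the reactant, `C[Si](C)(C)[C@:11]12[CH:2]=[CH:10][C@H:3]([O:6][C:5]1=O)[C:4](C(F)F)=[CH:7]2`? C11 and C3 are its two bridgeheads, and three bridges join them: one holds C2 and C10, one holds C7 and C4, and one holds C5 and O6. Any two of these bridges make a six-membered ring. C5 carries a carbonyl oxygen, drawn double; C11 is bonded to C5, and C3 is bonded to O6. Which bonds break? You can read off two: C11-C5 and C3-O6. Which bond forms between atoms that were apart? None. O6-C5 rises to a double bond, and C5, O6 and the carbonyl oxygen leave as carbon dioxide, `O=C=O`. What remains is `C[Si](C)(C)[c:11]1[cH:2][cH:10][cH:3][c:4](C(F)F)[cH:7]1`: the carbons C11, C2, C10, C3, C4 and C7 make up a benzene ring. In the reactant, those same atoms have C2-C10 and C7-C4 drawn double, and C11-C2, C11-C7, C10-C3 and C3-C4 drawn single.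

Barriers are told in electronic energy, at B3LYP-D3(BJ)/def2-SVP; as its zero a barrier has the reactant at its lowest located minimum; every structure stays as optimised in the gas phase; a solvent model changes the energy alone. This step's barrier stands at 14.3 kcal/mol in the gas phase and at 13.9 kcal/mol in a conductor-like polarizable continuum model of acetonitrile; the shift with the change of medium is -0.4 kcal/mol. Across the 367 steps counted in this class, the shift of the barrier has -1.0 kcal/mol as its median and -1.8 kcal/mol to -0.2 kcal/mol as the span of eight in ten; this step is one of the counted; it lies within that span. As for a further step of this class, the estimate of the barrier in the conductor-like model of acetonitrile is the value in the gas phase less 1.0 kcal/mol; the margin on that is 0.8 kcal/mol (so far does the span reach from its median); that margin is on the change of medium alone; more than half of the median shift is margin here (0.8 kcal/mol of 1.0 kcal/mol): the direction carries to a further step, the size much less so. On the present step 14.3 kcal/mol less 1.0 kcal/mol comes out at 13.3 kcal/mol, beside 13.9 kcal/mol computed in the conductor-like model of acetonitrile, a distance of 0.6 kcal/mol, inside the margin; the barrier in the gas phase, left as it is, lies 0.4 kcal/mol from the value computed in the conductor-like model of acetonitrile: nearer than the rule's estimate.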